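Student: In `C[C:2]#[N+:5][CH2-:7].CC[C:9]#[C:8]C(=O)OC>>CC[C:9]1=[C:8](C(=O)OC)[C:2](C)=[N:5][CH2:7]1`, which bonds have to be made and which are gone?

Tutor: Two bonds have to be made, C2-C8 and C7-C9. As drawn, from left to right, this step is a 1,3-dipolar cycloaddition of a nitrile ylide to an alkyne. Take the left side one molecule at a time. In the nitrile ylide `[CH2-:7][N+:5]#[C:2]C`, N5 carries a formal positive charge and C7, a methylene end, carries a formal negative charge, while C2 is joined to N5 by a triple bond. The alkyne `CC[C:9]#[C:8]C(=O)OC` has its triple bond between C8 and C9. On the right stands a single molecule, `CC[C:9]1=[C:8](C(=O)OC)[C:2](C)=[N:5][CH2:7]1`, a five-membered ring with one nitrogen and with formal charges on none of its atoms. The new bond C2-C8 joins the methyl-bearing carbon of the ylide to the ester-bearing carbon of the alkyne. The new bond C7-C9 joins the methylene end of the ylide to the ethyl-bearing carbon of the alkyne. No bond is drawn as breaking outright. What is gone on the right is the triple bond of each molecule on the left. C8-C9 is a double bond in the ring, with the ester group and the ethyl group on its two carbons, and the carbon-nitrogen triple bond at C2 is a double bond in the ring as well.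

Throughout this class two molecules become one; the two reaction energies told here are taken between the separate, relaxed molecules of the two sides, as the product side's energy less the reactant side's; the geometries, the harmonic frequencies and the energies all come from one level, B3LYP-D3(BJ)/def2-SVP in the gas phase. This step has an electronic reaction energy of -98.1 kcal/mol; with zero-point energy it stands at -92.4 kcal/mol: a correction of +5.7 kcal/mol. Every vibration keeps some energy even at absolute zero, its zero-point energy; where two molecules join, part of their translation and rotation turns into new vibrations, which add to the product side's zero-point energy. Whatever the class, over 22,029 computed steps in which two molecules become one, the largest with 28 non-hydrogen atoms, the median of the corrections is +4.5 kcal/mol and four in five fall between +3.4 kcal/mol and +5.6 kcal/mol; so a step of no known class is estimated by its electronic reaction energy plus 4.5 kcal/mol, with 1.1 kcal/mol as the margin. That margin comes from the classes counted, most of them cycloadditions, and holds less often outside them. In this one class 296 steps are counted: median correction +5.7 kcal/mol, four fifths of them between +5.4 kcal/mol and +6.4 kcal/mol; this step lies inside that range. To estimate the reaction energy with zero-point energy of a further step of this class, add 5.7 kcal/mol to its electronic reaction energy and allow 0.7 kcal/mol, that range's farthest reach from its median; both margins are on the correction between the two kinds of energy, neither on the level's own error. This step by the coarser rule: -93.6 kcal/mol, against -92.4 kcal/mol from the calculation, a gap of 1.2 kcal/mol, outside that rule's margin of 1.1 kcal/mol. With the class's median, -98.1 kcal/mol plus 5.7 kcal/mol, the estimate for this step, -92.4 kcal/mol, meets the computed value to the tenth; on this step the class's rule is the closer of the two.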